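Which bonds have to be made and broken in `CC(C)(C)[S@@:7](=[O:8])[S:3][CH2:9]c1ccccc1>>CC(C)(C)[S:7][OH:8].c1ccc([CH:9]=[S:3])cc1`?

As drawn, from left to right, this step is a syn elimination of a thiosulfinate over five centres, giving a thiocarbonyl compound and a sulfenic acid.

H9-O8 is the new bond, and H9-C9 and S3-S7 break. H9 passes from C9 to O8.

What sits at the reacting atoms of the reactant? S7 is a stereocentre as drawn. It bears O8 by a double bond, S3 by a single bond, and a carbon with three methyl groups. S3 links S7 to C9, a methylene carbon that carries a phenyl ring, H9 and a second hydrogen.

What do the two products hold? In the sulfenic acid `CC(C)(C)[S:7][OH:8]`, O8 stands between S7 and H9. In the thiocarbonyl compound `[S:3]=[CH:9]c1ccccc1`, C9 bears S3, the phenyl ring and one hydrogen.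

What happens to the bonds that remain between reacting atoms? S7-O8 drops to a single bond, and C9-S3 rises to a double bond.

What shape do the reacting atoms take at the saddle point? There H9, O8, S7, S3 and C9 form a ring of five atoms.

All barriers rest on electronic energies from B3LYP-D3(BJ)/def2-SVP; as its zero a barrier has the reactant at its lowest located minimum; nothing was optimised in a solvent model: the gas-phase geometries are kept, and the energy in such a model is computed on them as they are.

This step's barrier is 15.6 kcal/mol in a conductor-like polarizable continuum model of acetonitrile and 15.1 kcal/mol in the SMD (solvation model based on density) continuum model of acetonitrile: the change of model shifts the barrier by -0.5 kcal/mol.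

In the class as counted, 89 steps, the same change of model shifts the barrier by -0.5 kcal/mol in the median, and by -0.7 kcal/mol to -0.3 kcal/mol in eight of ten; this step belongs to those counted and lies within that span.

As for a further step of this class, take 0.5 kcal/mol off the value in the conductor-like model of acetonitrile, and the result estimates that step's barrier in the SMD model of acetonitrile, plus or minus 0.2 kcal/mol, the span's greatest distance from the median; what the margin covers is the shift's spread among the counted steps, not a model's error.

Put to this step, the rule gives 15.6 kcal/mol less 0.5 kcal/mol, or 15.1 kcal/mol: to the tenth the barrier computed in the SMD model of acetonitrile; without the 0.5 kcal/mol of the rule the gap is 0.5 kcal/mol. A basis as small as def2-SVP describes oxidised sulfur poorly. On the same geometries the more reliable ωB97M-V/def2-TZVP puts this step's gas-phase barrier 10.1 kcal/mol higher than B3LYP-D3(BJ)/def2-SVP does.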